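What does it cost one pyridone to take a proton from the substrate's charged nitrogen and give its own proton to the substrate's charged oxygen?

The step as drawn is `C(N([C@H]([C@H](CC)C)[C@@](OC)([O-:5])[NH+:4]1CCCC1)O)=O.[nH:2]1[c:6](cccc1)=[O:9]>>[N:4]1(CCCC1)[C@](OC)([OH:5])[C@H](N(C=O)O)[C@H](CC)C.c1[c:6]([n:2]ccc1)[OH:9]`

The drawing shows a proton relay through 2-pyridone which converts a zwitterionic tetrahedral adduct into the neutral form.

Which bonds have to change? Two bonds form, O5-H2 and H4-O9, and two break, N4-H4 and N2-H2. H2 changes partner from the pyridone to the substrate, and H4 changes partner from the substrate to the pyridone. In the pyridone O9-C6 is drawn as a double bond, and in the product O9-C6 becomes a single bond.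

What sits around the reacting atoms? O5 carries the negative charge and N4 the positive one. Both are bonded to one carbon, which also bears a methoxy group and a carbon that carries a nitrogen with hydroxy and formyl groups. The substrate holds a saturated ring of five atoms. In the pyridone ring N2 and C6 are neighbours, and O9 stands on C6. On each partner, then, the atom that gives up a hydrogen and the atom that takes one are separated by a single carbon.

How long are the four bonds at the saddle point? In the reactants the two bonds that break are alike, with N4-H4 of length 1.05 Å at the start of the path and N2-H2 measuring 1.05 Å at the reactant end. Which of the two new bonds to oxygen is the shorter at the transition state? O5-H2 in the transition structure, 1.14 Å, is shorter than H4-O9, 1.45 Å. And which of the two breaking bonds? N4-H4 in the transition state, 1.11 Å, is shorter than N2-H2, 1.36 Å. The products have O5-H2 of length 0.99 Å in the path's last minimum and H4-O9 measuring 1.01 Å at the path's end.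

Lengths are one measure, and a second one comes next: GFN2-xTB supplied the bond orders, of Wiberg's kind. Where does H2 stand between its two partners at the transition state? The structure has a bond order of 0.51 for O5-H2 at the saddle and a bond order of 0.35 for N2-H2. And H4? Here the calculation yields a bond order of 0.22 for H4-O9 and a bond order of 0.67 for N4-H4. The carbon-oxygen bond of the pyridone shows a bond order of 1.38 for O9-C6.

That leaves the cost asked about at the beginning. Barriers start from the starting minimum, as gas-phase electronic energy, except where stated; in that minimum the molecules form a single complex. The source of both geometries and energies is a neural network potential, OrbMol v2. The exchange of the two protons comes with a barrier of 4.6 kcal/mol. And what is the balance of the step? The calculation puts it at a -1.0 kcal/mol reaction energy, between the path's two minima, the products staying together as one complex. A single initial conformer stands behind the barrier. The potential approximates ωB97M-V with def2-TZVPD. A fit to DFT on like steps lowered the energy of the saddle point by three tenths of a kcal/mol.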